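How do the bonds change in `Br[C:2]#[N+:1][O-:8].COC(=O)[C:4](C(F)(F)F)=[O:6]>>COC(=O)[C@:4]1(C(F)(F)F)[O:8][N:1]=[C:2](Br)[O:6]1`, and how far does the barrier of this step depend on the kind of calculation?

As drawn, from left to right, this step is a 1,3-dipolar cycloaddition of a nitrile oxide to a carbonyl group.

Start with the bonds that have to be made: C2-O6 and O8-C4 are the two new bonds. No bond has to break outright, as two multiple bonds give up order: C2-N1 drops from a triple to a double bond, and O6-C4 drops to a single bond.

Now look at what carries those atoms. One partner, `[O-:8][N+:1]#[C:2]Br`, is bromonitrile oxide. Its chain runs from bromine to C2, then by a triple bond to N1, then by a single bond to O8. N1 has a formal positive charge and O8 a formal negative charge. The reacting ends of this chain are C2 and O8, with N1 between them.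

The other partner, `COC(=O)[C:4](=[O:6])C(F)(F)F`, is methyl trifluoropyruvate. Its reacting pair is the ketone carbonyl, C4 double-bonded to O6. C4 also bears a trifluoromethyl group and a methyl ester group, and the carbonyl of that ester group takes no part in the bond changes. O6 is the atom that meets C2, and C4 is the atom that meets O8.

The product, `COC(=O)[C@:4]1(C(F)(F)F)[O:8][N:1]=[C:2](Br)[O:6]1`, has a new five-membered ring made of C4, O8, N1, C2 and O6, and it has no formal charges. C2 now bears bromine and a double bond to N1. C4 now bears two ring oxygens beside its two groups, and it is a stereocentre, drawn here as one enantiomer.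

Geometries from B3LYP-D3(BJ)/def2-SVP; on them electronic energies in the gas phase, barriers from the separated molecules.

At M06-2X/def2-TZVP this step's barrier is 8.2 kcal/mol, at ωB97M-V/def2-TZVP 4.7 kcal/mol: a move by -3.5 kcal/mol.

The class's own record, 47 steps computed alike: a median move of -3.3 kcal/mol, eight of ten from -3.7 kcal/mol to -2.6 kcal/mol: this step lies inside that span.

The barrier at M06-2X/def2-TZVP with the class's median added came within 0.7 kcal/mol of the barrier at ωB97M-V/def2-TZVP in eight of ten or more of these steps: allow for as much on a next step of the class.

For this step the sum is 4.9 kcal/mol and the barrier at ωB97M-V/def2-TZVP 4.7 kcal/mol: 0.2 kcal/mol apart, within the allowance; with nothing added the two barriers lie 3.5 kcal/mol apart; this step is one of the 47 steps counted.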